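Which bonds have to be made and broken in `COC(=O)[c:5]1oc(=O)[cH:2][cH:9][cH:6]1.C[C:3]#[CH:1]>>COC(=O)[C@:5]12OC(=O)[C@H:2]([CH:9]=[CH:6]1)[C:3](C)=[CH:1]2`: C2-C3, C5-C1, and what else?

The step drawn here, read from left to right, is a Diels-Alder reaction of a 2-pyrone with an alkyne.

Take the two molecules in turn. The pyrone `COC(=O)[c:5]1[cH:6][cH:9][cH:2]c(=O)o1` is a six-membered ring that runs from C5 through C6, C9 and C2 to a carbonyl carbon and on through the ring oxygen back to C5. C5 carries the ester group and is bonded to the ring oxygen. C2 carries a hydrogen and is bonded to the ring carbonyl carbon. C9 and C6 lie between C2 and C5, and each carries one hydrogen. The alkyne `[CH:1]#[C:3]C` has a methyl group on C3 and a hydrogen on C1, and those two carbons share the triple bond.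

Which atoms meet? C2 bonds to C3, the carbon with the methyl group, and C5 bonds to C1, the carbon with the hydrogen. Those are the two bonds that form. Does anything break? As drawn, nothing does: every other change is a change of bond order. The pyrone is drawn with double bonds at C2-C9 and C6-C5, and with a single bond at C9-C6 between them. C2-C9 drops to a single bond, C6-C5 drops to a single bond, and C9-C6 rises to a double bond. C3-C1, a triple bond in the alkyne, is a double bond in the product.

What is new in the product `COC(=O)[C@@:5]12[CH:6]=[CH:9][C@@H:2](C(=O)O1)[C:3](C)=[CH:1]2`? C2 and C5 are now bridgeheads, joined by three bridges of two atoms each: C9 and C6, C3 and C1, and the ring oxygen with the carbonyl carbon. C5 now bears the ester group, the ring oxygen, C6 and C1; C2 bears its hydrogen, the carbonyl carbon, C9 and C3.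

B3LYP-D3(BJ)/def2-SVP, gas phase, for energies, geometries and harmonic frequencies alike; in this class two molecules meet at the saddle point, and both barriers count from the separated molecules. Added here is the change in zero-point energy, the energy that a molecule's vibrations keep even at absolute zero. 19.6 kcal/mol in electronic energy, 20.5 kcal/mol with zero-point energy: a correction of +0.9 kcal/mol. 157 reactions of the class are counted: their median correction is +0.7 kcal/mol, and four of five run from +0.5 kcal/mol to +1.0 kcal/mol. Among these reactions a correction of +0.7 kcal/mol brought the electronic barrier to the one with zero-point energy, within a margin of 0.3 kcal/mol, in at least four cases in five. Here: 20.3 kcal/mol by the sum, 20.5 kcal/mol by the calculation: 0.2 kcal/mol apart, inside the margin.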